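`F[C@@H:6]1[CH2:5][C@H:4]2[CH:11]=[CH:7][C@@H:9]1[CH:3]=[CH:8]2>>F[CH:6]=[CH2:5].[cH:4]1[cH:11][cH:7][cH:9][cH:3][cH:8]1`

`O=C(C(F)(F)F)[C@@H:6]1[CH2:5][C@@H:4]2[CH:11]=[CH:7][C@H:9]1[CH:3]=[CH:8]2>>O=C(C(F)(F)F)[CH:6]=[CH2:5].[cH:4]1[cH:11][cH:7][cH:9][cH:3][cH:8]1`

The two reactions drawn here belong to one class: read from left to right, each is a retro-Diels-Alder loss of an alkene from a bicyclooctadiene to an arene.

The single change between the two structures is the group on C6: the fluoro member carries a fluorine atom there, the trifluoroacetyl member a trifluoroacetyl group, bonded to C6 through its carbonyl carbon, with a trifluoromethyl group as the other substituent on that carbonyl. The carbon skeleton around that group is the same in both reactants. Each is a bridged diene: C4 and C9 are the bridgeheads, and three two-carbon bridges join them. One bridge is saturated, with the methylene C5 bonded to C4 and C6 bonded to C9. The other two bridges each hold a double bond, C11-C7 and C3-C8. The same bonds change in both members as drawn. C4-C5 breaks and C9-C6 breaks, and no bond forms between atoms that were apart. C6-C5 rises to a double bond. The changed group sits directly on a reacting atom: C6 is one end of the breaking C9-C6 bond. C4, C11, C7, C9, C3 and C8 stay joined in their ring, and that ring leaves as benzene in both members. The second product carries the varied group: the fluoro member gives fluoroethene, and the trifluoroacetyl member gives the alkene with C5 as its methylene end and the trifluoroacetyl group on C6.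

A gap is called only where it is larger than 1.0 kcal/mol; electronic energy and the level B3LYP-D3(BJ)/def2-SVP apply to every barrier here; either member's barrier starts from the reactant at its lowest located minimum; each structure is the one optimised in the gas phase, with the solvent model added by a single-point calculation. The fluoro member comes to a barrier of 31.6 kcal/mol in the gas phase, the trifluoroacetyl member to one of 18.2 kcal/mol, a gap of 13.4 kcal/mol with the trifluoroacetyl member as the lower. In a conductor-like polarizable continuum model of acetonitrile the barrier is 31.6 kcal/mol for the fluoro member and 16.2 kcal/mol for the trifluoroacetyl member; the gap is 15.4 kcal/mol, and the lower barrier is the trifluoroacetyl member's. Going from the gas phase to the conductor-like model of acetonitrile, the barrier of the fluoro member moves by 0.0 kcal/mol, that of the trifluoroacetyl member by -2.0 kcal/mol; the gap between the two, counted as the trifluoroacetyl member's barrier less the fluoro member's, changes from -13.4 kcal/mol to -15.4 kcal/mol, by 2.0 kcal/mol. Across 130 counted pairs of 110 reactions in this class, a barrier's move has a median size of 0.6 kcal/mol, a gap's move one of 0.3 kcal/mol, and eight of ten gaps move by no more than 0.8 kcal/mol; taken over the 61 pairs whose gap is called in the gas phase: the same order in the conductor-like model of acetonitrile in 59, the other order in none, too close to call in 2; the class's count takes in this pair too. If a further pair of this class is in question, carry the gap over from the gas phase to the conductor-like model of acetonitrile unchanged and allow 0.8 kcal/mol, which covers eight cases of ten; a barrier by itself moves by 0.6 kcal/mol in the median, at least twice as far as a gap (0.3 kcal/mol); these numbers are on the change of medium alone, not on how true the continuum model is. Here the gap moves by 2.0 kcal/mol, which is beyond the allowance of 0.8 kcal/mol; the order of the two holds, with the trifluoroacetyl member the lower in the gas phase as in the conductor-like model of acetonitrile.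

How often such an estimate holds was counted on some computed cases of the class; for further cases it may hold less often.

The gas-phase barriers are better taken from ωB97M-V/def2-TZVP, which on the same geometries gives 39.0 kcal/mol for the fluoro member and 26.8 kcal/mol for the trifluoroacetyl member.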